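I start at the reactant end, with every bond still as drawn. I have two molecules. One is `C[C:8]#[C:1]N`, an alkyne. C8 carries a methyl group and C1 carries the amino group. The other is `C[C-:6]=[N+:7]=[O:2]`, a chain of three atoms. C6 carries a methyl group and the formal negative charge, N7 in the middle carries the positive one, and O2 is the end atom.

The product is `C[c:8]1[o:2][n:7][c:6](C)[c:1]1N`. I read its ring atom by atom: C8, O2, N7, C6, C1, and back to C8. Five atoms, and these same five make up the ring of the transition state. The amino group is still on C1. The two methyl groups are still on C8 and C6.

Now I count what must happen. C1-C6 forms. C8-O2 forms. These are the two new bonds, one at each end of the three-atom chain, so the ring closes. The alkyne bond C8-C1 stays in the ring, and the calculation has its bond order going down. The same is found for C6-N7 and for O2-N7. I leave these three there and keep my eye on the two new bonds.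

My questions are these. Does the ring close in one go, or is there a stop on the way? Where on the path does the transition state lie? How high is it? Where does each of the two new bonds reach the midpoint of its change? Where does the energy end up once the ring is closed?

I fix my terms. On energies: unless something else is named, an energy here is an electronic energy at B3LYP-D3(BJ)/def2-SVP in the gas phase, and a barrier is counted from the complex of the two partners. On the electronic measures: the charges are IAO charges and the bond orders are of Wiberg's kind, in the IAO basis.

I take the shape of the path as my opening question, and the calculation gives a plain reply: the path runs in one stage. No stop to deal with. I move on.

I go to the start of the stretch and look at the two gaps between the partners. The calculation finds that at 1% of the stretch of the path in which the bonds change the electronic energy at B3LYP-D3(BJ)/def2-SVP in the gas phase is 15.2 kcal/mol above the complex of the two partners, with C1-C6 at 2.53 Å (bond order 0.06), C8-O2 at 2.55 Å (0.06).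

Next I look for the top. According to the calculation, the transition state comes at 22% of the stretch of the path in which the bonds change. As for its character, judged by how far the bond changes have come, the transition state is early.

Now its height. The calculation gives a 20.6 kcal/mol barrier in electronic energy above the complex of the two partners at B3LYP-D3(BJ)/def2-SVP in the gas phase. With the energy taken again on the same geometries, it gives a 23.1 kcal/mol barrier in electronic energy above the complex of the two partners at ωB97M-V/def2-TZVP//B3LYP-D3(BJ)/def2-SVP in the gas phase.

Past the top I watch the two new bonds one at a time. For the carbon-carbon bond, the calculation finds that C1-C6 reaches half of its change at 43% of the stretch of the path in which the bonds change. For the carbon-oxygen bond, it finds that C8-O2 reaches half of its change at 54% of that stretch.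

That leaves the product end. I want to see both contacts at ring distances, and I want the energy there. The calculation finds that at 98% of the stretch of the path in which the bonds change the electronic energy at B3LYP-D3(BJ)/def2-SVP in the gas phase is -62.8 kcal/mol above the complex of the two partners, with C1-C6 at 1.47 Å (bond order 1.14), C8-O2 at 1.47 Å (1.01).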